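`CC(=O)[N-:8]/[N+:6](C)=[N:1]/C(F)(F)F.Br[C:9]#[CH:4]>>CC(=O)[N:8]1[N:6](C)[N:1](C(F)(F)F)[C:9](Br)=[CH:4]1`

`CC(=O)[N-:8]/[N+:6](C)=[N:1]/C1CC1.Br[C:9]#[CH:4]>>CC(=O)[N:8]1[N:6](C)[N:1](C2CC2)[C:9](Br)=[CH:4]1`

Each of the two reactions drawn here, read from left to right, is a 1,3-dipolar cycloaddition of an azimine to an alkyne.

The trifluoromethyl member and the cyclopropyl member share one alkyne, bromoethyne, in which C9 bears the bromine and C4 the hydrogen. They also share the three-nitrogen unit of the azimine. N8, at one end, carries an acetyl group and a formal negative charge. N6, in the middle, carries a methyl group and a formal positive charge, and it is joined to N8 by a single bond and to N1 by a double bond. In each reaction two bonds form, N1-C9 and N8-C4, and no bond breaks as drawn. N1-N6 drops to a single bond, and C9-C4 drops to a double bond. The one group that differs stands on N1: a trifluoromethyl group in the trifluoromethyl member, a cyclopropyl group in the cyclopropyl member. In both, the carbon of that group is bonded directly to N1, an atom that takes part in a new bond. Each product is a five-membered ring of N8, N6, N1, C9 and C4, in which every substituent stays on its original atom. N8 and N6 carry no formal charge in these rings.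

One set of geometries, from B3LYP-D3(BJ)/def2-SVP, serves both levels; two barriers that lie 1.0 kcal/mol or less apart count as too close to call; electronic energy and the gas phase apply to every barrier here; a barrier means, for both members, the height above the separated molecules.

At B3LYP-D3(BJ)/def2-SVP, the trifluoromethyl member has a barrier of 7.8 kcal/mol and the cyclopropyl member one of 6.6 kcal/mol: the cyclopropyl member has the lower barrier, by 1.2 kcal/mol.

At B3LYP-D3(BJ)/def2-TZVP the calculation gives 12.5 kcal/mol for the trifluoromethyl member and 11.5 kcal/mol for the cyclopropyl member: the two lie 1.0 kcal/mol apart, too close to call.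

The change from B3LYP-D3(BJ)/def2-SVP to B3LYP-D3(BJ)/def2-TZVP moves the trifluoromethyl member's barrier by +4.7 kcal/mol and the cyclopropyl member's by +4.9 kcal/mol; the gap between the two, counted as the cyclopropyl member's barrier less the trifluoromethyl member's, changes from -1.2 kcal/mol to -1.0 kcal/mol, by 0.2 kcal/mol.

Over 532 counted pairs, made of 359 reactions of this class, a single barrier moves by a median of 5.1 kcal/mol, the gap of a pair by a median of 0.6 kcal/mol, signs left aside; eight of ten gaps stay within 1.4 kcal/mol; among the 355 pairs with a called gap at B3LYP-D3(BJ)/def2-SVP the order is the same at B3LYP-D3(BJ)/def2-TZVP for 311, the other way round for none and too close to call for 44; the count takes in this pair too.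

As for a further pair of this class, the gap at B3LYP-D3(BJ)/def2-SVP carries over to B3LYP-D3(BJ)/def2-TZVP as it is, within 1.4 kcal/mol in eight cases of ten; the barriers themselves move at least twice as far: 5.1 kcal/mol in the median against 0.6 kcal/mol; the 1.4 kcal/mol comes from the spread of the gaps' moves and says nothing of the error of either level.

Worked on this pair: a move of 0.2 kcal/mol, within the allowance of 1.4 kcal/mol; the cyclopropyl member has the lower barrier at B3LYP-D3(BJ)/def2-SVP; at B3LYP-D3(BJ)/def2-TZVP the two are too close to call.

How often such an estimate holds was counted on some computed cases of the class; for further cases it may hold less often.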